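Student: At the top of the path to this ring, how much of the ring is actually there?

Tutor: Let us start from the drawing and work forward: `CC[C:1]#[N+:5][S-:8].CCS(=O)(=O)[C:3]#[N:4]>>CCS(=O)(=O)[c:3]1[s:8][n:5][c:1](CC)[n:4]1`. The step drawn here, read from left to right, is a 1,3-dipolar cycloaddition of a nitrile sulfide to a cyano group. Partner A is `CC[C:1]#[N+:5][S-:8]`, which bears C1, N5 and S8, and partner B is `CCS(=O)(=O)[C:3]#[N:4]`, which bears C3 and N4.

Read the labels in partner A. C1 carries the ethyl group and is triply bonded to N5, and N5 carries S8. In partner B, C3 carries the ethylsulfonyl group and is triply bonded to N4. Two bonds form, C1-N4 and S8-C3, and the ring then runs from S8 through C3, N4, C1 and N5 back to S8. No bond is drawn as breaking.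

Take distance as the opening question: how far apart are the atoms of the new bonds at the transition state? In the calculation the saddle point, with a single imaginary frequency of 218i cm-1, has 2.39 Å for C1-N4 and 2.39 Å for S8-C3 at the transition state. The finished ring has C1-N4 at 1.38 Å at the product end of the path and S8-C3 at 1.73 Å.

Distance is one measure and bonding is another, and here a definition is needed. By bond order is meant the Wiberg bond order in the IAO basis, by charge the IAO charge, at B3LYP-D3(BJ)/def2-SVP. How much bonding has appeared at the saddle point? The optimised structure has a bond order of 0.16 for C1-N4 at the transition state and a bond order of 0.33 for S8-C3. The two drawn triple bonds show a bond order of 2.34 for C1-N5 and a bond order of 2.59 for N4-C3. How far has each new bond come? C1-N4 has covered 11% of the way to its product bond order, and S8-C3 has covered 23% of the way to its product bond order. That brings us to your question: the two forming bonds have made 17% of their change in bond order on average, and the transition state is early.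

Next, which partner gives electrons? At the saddle point, partner A has given up 0.28 e of charge at the transition state, and partner B has taken up 0.28 e of charge at the transition state. Atom by atom, the sulfur end of partner A has -0.09 e on S8 at the reactant end of the path and 0.08 e on S8 at the transition state.

Now we turn to energies. Unless something else is named, an energy here is an electronic energy at ωB97M-V/def2-TZVP on geometries from B3LYP-D3(BJ)/def2-SVP in the gas phase and a barrier is counted from the complex of the two partners. What does it cost to bend each partner into its saddle-point shape? For partner A the calculation has an electronic distortion energy of partner A of 11.0 kcal/mol at B3LYP-D3(BJ)/def2-SVP in the gas phase. For partner B there is an electronic distortion energy of partner B of 6.1 kcal/mol at B3LYP-D3(BJ)/def2-SVP in the gas phase. Against these costs stands an electronic interaction energy of -24.4 kcal/mol between the two distorted partners at the transition state at B3LYP-D3(BJ)/def2-SVP in the gas phase.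

How high is the step itself? It has a barrier of 4.3 kcal/mol above the complex of the two partners, in electronic energy at ωB97M-V/def2-TZVP//B3LYP-D3(BJ)/def2-SVP in the gas phase. And where does it end? The path closes with a -58.3 kcal/mol reaction energy between the minima at the two ends of the path, in electronic energy at ωB97M-V/def2-TZVP//B3LYP-D3(BJ)/def2-SVP in the gas phase.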